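How far along its path does the saddle point of this azide step lie, and where does that place it among the other steps of its kind?

Let us take it slowly and read the atoms one at a time. At the reactant end of the path, before any bond has started to change, there are two separate molecules. The azide `C=CC[N:4]=[N+:6]=[N-:5]` holds a chain of three nitrogens. N4 stands at one end of that chain and carries the allyl group through its methylene carbon. N6 is the middle atom, with a formal plus charge, and N5 is the open end of the chain, with a formal minus charge and no group on it. The alkene `C/[CH:8]=[CH:3]/C=O` has its double bond between C8 and C3. C8 carries a methyl group and a hydrogen, and C3 carries an aldehyde group and a hydrogen.

Written as one line, the reaction is `C=CC[N:4]=[N+:6]=[N-:5].C/[CH:8]=[CH:3]/C=O>>C=CC[N:4]1[N:6]=[N:5][C@@H:8](C)[C@@H:3]1C=O`. The step drawn here, read from left to right, is a 1,3-dipolar cycloaddition of an azide to an alkene.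

Now follow the atoms across the arrow. N4 joins C3 and N5 joins C8, so two new bonds form in the same step: N4-C3 and N5-C8. N4-N6, drawn as a double bond in the azide, drops to a single bond. C3-C8, the double bond of the alkene, drops to a single bond too. N6-N5 is drawn as a double bond on both sides of the arrow. Every atom of the two reactants is still there in the product `C=CC[N:4]1[N:6]=[N:5][C@@H:8](C)[C@@H:3]1C=O`, which is one molecule. Read round from N4, its ring runs through N6, N5, C8 and C3 and back to N4.

Look next at what the reacting atoms bear in that product. N4 has the allyl group, and the carbon-carbon double bond at the end of that group is drawn unchanged on both sides. Its neighbour C3 has the aldehyde group, C8 has the methyl group, and N5 and N6 bear no group at all. So the allyl group and the aldehyde group stand on adjacent ring atoms, joined through N4-C3.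

Between the two ends lies the saddle point, where the reacting atoms N4, N6, N5, C8 and C3 form a ring of five atoms.

A bond's progress is the share made of its change in Wiberg bond order from end to end of the path; the energies, electronic, in the gas phase, at B3LYP-D3(BJ)/def2-SVP, count from the complex of the two partners. This step's barrier is 19.0 kcal/mol and its reaction energy -17.8 kcal/mol. At the saddle point N4-C3 measures 2.14 Å (bond order 0.31) and N5-C8 measures 2.08 Å (bond order 0.39). There the two forming bonds have come 36% of their way on the mean; in its class, 434 steps computed alike, the median is 35% and eight of ten lie between 26% and 39%: this step lies inside that span. These steps split at their median reaction energy, -21.0 kcal/mol: the more downhill half has its saddle points at a median of 34%, the other half at 37%: in this class the bonds have come less far at the saddle points of the more downhill steps; this step is of the less downhill half. Three classes computed alike, in the order of their median reaction energies, each with that median and with the median of how far the bonds have come at its saddle points: a diimide reduction of an alkyne, 67 steps: -89.5 kcal/mol, 15%; this step's class, 434 steps: -21.0 kcal/mol, 35%; a [1,5]-sigmatropic shift of a silyl group around a cyclopentadiene ring, 152 steps: +1.4 kcal/mol, 51%. In this step's class the bonds have come within 9 points of the class's median in eight of ten or more of the steps: so much to allow for on a next step of the class; less far the more downhill that next step is.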